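What barrier does the step `C=[C:7]1[CH-:1][C@@H:4](C)[N+:3]1(N)N>>C=[C:7](/[CH:1]=[CH:4]\C)[N:3](N)N` have in two kinds of calculation, and what does that say for a next step of its class? The reactant `C=[C:7]1[CH-:1][C@@H:4](C)[N+:3]1(N)N` carries two amino groups on the positively charged N3, a methyl group and a hydrogen on C4, a hydrogen and the formal negative charge on C1, and a methylene group outside the ring on C7. This step is classed by the bonds that change in it: a carbon-nitrogen bond breaks and a carbon-carbon single bond becomes a double bond; the other members are steps that start from one molecule, taken from a public data set and computed anew, that share this pattern. Membership goes by the changing bonds and by which of them share an atom, not by what else the molecule bears; the largest member has 10 non-hydrogen atoms. The atoms N3, C7, C1 and C4 make up a four-membered ring, with C1 between C7 and C4 and with N3 bonded to both C4 and C7. The two formal charges stand across this ring from each other, and the molecule as a whole is neutral. C4 is a stereocentre as drawn. In the step, N3-C4 breaks, which opens the ring, and C1-C4 rises to a double bond. The product is a neutral open-chain diene, whose two carbon-carbon double bonds lie on either side of the C7-C1 bond. The C1-C4 double bond is drawn with C7 and the methyl group on the same side, and C1 and C4 each bear one hydrogen. N3 is now an uncharged nitrogen whose three substituents are C7 and the two amino groups. Both barriers are electronic energies in the gas phase, counted from the minimum at the reactant end of the path, on geometries from B3LYP-D3(BJ)/def2-SVP. The barrier of this step: 13.3 kcal/mol at M06-2X/def2-TZVP; 12.6 kcal/mol at ωB97M-V/def2-TZVP; the move, -0.7 kcal/mol. For that change the class's median is -0.9 kcal/mol over 87 steps computed alike; eight of ten lie between -1.5 kcal/mol and -0.3 kcal/mol; this step lies inside that span. The rule to carry over to a next step of this class computed alike: barrier at M06-2X/def2-TZVP plus the class's median gives the barrier at ωB97M-V/def2-TZVP, within 0.6 kcal/mol for eight of ten or more of the steps counted. If nothing is added, this step's barrier at M06-2X/def2-TZVP is 0.7 kcal/mol off the one at ωB97M-V/def2-TZVP; the sum with the median, 12.4 kcal/mol, is 0.2 kcal/mol off, within the allowance. This step is itself among the 87 steps counted.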